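Two molecules meet here, `[H]/[N:5]=[CH:4]/[CH:6]=[C:2](\C)N` and `C=[CH2:7]`, and they end as `C=[CH:7][C:2](C)(N)/[CH:6]=[CH:4]\[NH2:5]`. In the first, C2 carries a methyl group and an amino group and is drawn with a double bond to C6. C6 is joined to C4, and C4 is drawn with a double bond to N5, which bears one hydrogen. The second molecule is ethylene; C7 is one of its carbons and H7 one of the hydrogens on it.

Which bonds have to change? C2-C7 forms, N5-H7 forms and C7-H7 breaks. Within the chain, C2-C6 drops to a single bond, C6-C4 rises to a double bond, and N5-C4 drops to a single bond. At the transition state the reacting atoms form a ring of six atoms.

What would one expect from the structures alone? The forecaster reasoned that the carbon-carbon contact should develop ahead of the hydrogen transfer, since it mistakenly thought the methyl and amino groups make that carbon the pushing end of the chain; in fact C2 is the electrophilic end, and the amino group pushes electron density toward C6 and N5. It expected the hydrogen to start leaving only once that contact had grown. The forecaster thought that the hydrogen would find no resting place between its two termini, so the path should run without an intermediate. The forecaster argued that a strong vinylic bond to hydrogen would have to be given up and a quaternary carbon built, so the transition state should resemble the product. For the same reasons it expected a very high barrier for a thermal step of this kind.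

Some conventions are needed for what follows: the level is B3LYP-D3(BJ)/def2-SVP in the gas phase and the energies are given in electronic energy, unless something else is named; a barrier is counted from the complex of the two partners. For the bonds, by bond order is meant the Wiberg bond order in the IAO basis, by charge the IAO charge.

Where does the top of the path lie, and where do H7 and the two carbons stand there? In the calculation, 44% into the stretch of the path in which the bonds change, the electronic energy at B3LYP-D3(BJ)/def2-SVP in the gas phase stands at 40.6 kcal/mol above the complex of the two partners; C2-C7 is 2.31 Å long (bond order 0.30), N5-H7 is 1.21 Å long (0.54), C7-H7 is 1.47 Å long (0.37).

How high is that as a barrier? The geometry's own level yields a barrier in electronic energy above the complex of the two partners at B3LYP-D3(BJ)/def2-SVP in the gas phase that comes to 40.6 kcal/mol. A single-point energy on the same geometries leads to a barrier in electronic energy above the complex of the two partners at ωB97M-V/def2-TZVP//B3LYP-D3(BJ)/def2-SVP in the gas phase that comes to 44.9 kcal/mol. As to the height, the blind forecast of 50.0 kcal/mol for the barrier in electronic energy above the complex of the two partners at B3LYP-D3(BJ)/def2-SVP in the gas phase lies 9.4 kcal/mol over the calculated value.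

How does the saddle point sit among the bond changes? The blind forecast that the transition state would be late does not hold: judged by how far the bond changes have come, the transition state is central.

Do the carbon-carbon bond and the hydrogen transfer come one after the other? The computed markers are these: C2-C7 is half changed at 55% of the stretch of the path in which the bonds change, while N5-H7 is half changed at 42% of that stretch. On the sequence, the blind forecast that C2-C7 would change before N5-H7 along the path has the numbers leaning against it: they put N5-H7 ahead, though not by enough on every measure for a firm call.

Is there any pause on the way? The forecast that the path would run in one stage holds: along the path the bonds change in one stage.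

What remains to look at is the product end, where the distance of H7 from its old carbon and the length of the new carbon-carbon bond are the things to read. There, 97% into the stretch of the path in which the bonds change, the electronic energy at B3LYP-D3(BJ)/def2-SVP in the gas phase stands at 9.0 kcal/mol above the complex of the two partners; C2-C7 is 1.77 Å long (bond order 0.87), N5-H7 is 1.01 Å long (0.87), C7-H7 is 2.00 Å long (0.04).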